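Notes to self on the amino shift in `C/N=[C:7](\[NH2:3])[C:6]#[N:8]`. Start with what is drawn. C7 is the central carbon: it carries the methylimino group through a double bond, the amino nitrogen N3 through a single bond, and the cyano carbon C6. C6 is triply bonded to N8, which is the free end of the cyano group. In the product `CN=[C:7]=[C:6]=[N:8][NH2:3]` the amino group sits on N8, and the chain from the methylimino nitrogen through C7 and C6 to N8 is drawn with double bonds throughout. With labels the whole change is `C/N=[C:7](/[C:6]#[N:8])[NH2:3]>>CN=[C:7]=[C:6]=[N:8][NH2:3]`.

The bookkeeping covers four bonds. N3-N8 forms. C7-N3 breaks. C7-C6 rises to a double bond. C6-N8 drops to a double bond. The reacting atoms N3, C7, C6 and N8 make a ring of four atoms at the transition state.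

What would one guess from the structures alone? The forecaster reasoned that a four-center shift of nitrogen would have poor orbital overlap at its midpoint, so the barrier should be very high. The forecaster thought the product would lie above the reactant, since the new nitrogen-nitrogen bond should be weak and the amidine and the true nitrile would both be given up. On those grounds it expected a late transition state that would look like the product. The forecaster argued that the lone pair on N8 would start out aimed along the nitrile axis, so the new bond could start forming only once C7-N3 had lengthened and the nitrile had bent. It therefore expected C7-N3 to change before N3-N8. The forecaster pictured a single transition state with a path in two stages, where stretching and bending would be followed by closure.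

Conventions, so I do not mix things up later: energies are given in electronic energy at B3LYP-D3(BJ)/def2-SVP in the gas phase, unless something else is named, and a barrier is counted from the minimum at the reactant end of the path. Also, bond orders are Wiberg bond orders in the IAO basis.

Now walk the path from the reactant end, watching the distance between N3 and N8 and the bond that holds N3 on C7. According to the calculation, 1% into the stretch of the path in which the bonds change, the electronic energy at B3LYP-D3(BJ)/def2-SVP in the gas phase stands at 10.6 kcal/mol above the minimum at the reactant end of the path; N3-N8 is 3.18 Å long (bond order 0.03), C7-N3 is 1.41 Å long (1.06).

Next thing to look for is where the top sits. The calculation puts it like this: the transition state comes at 52% of the stretch of the path in which the bonds change. On its position: the blind forecast that the transition state would be late holds: judged by how far the bond changes have come, the transition state is late.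

How high is the top? The calculation gives a barrier of 99.9 kcal/mol in electronic energy above the minimum at the reactant end of the path at B3LYP-D3(BJ)/def2-SVP in the gas phase. With the second functional on the same geometry it gives a barrier of 100.1 kcal/mol in electronic energy above the minimum at the reactant end of the path at ωB97M-V/def2-TZVP//B3LYP-D3(BJ)/def2-SVP in the gas phase. On the height, the blind forecast of 62.0 kcal/mol for the barrier in electronic energy above the minimum at the reactant end of the path at B3LYP-D3(BJ)/def2-SVP in the gas phase came out 37.9 kcal/mol too low.

Which of the two sigma bonds moves when? By the calculated bond orders, N3-N8 is half changed at 47% of the stretch of the path in which the bonds change, and C7-N3 is half changed at 50% of that stretch. On the sequence: the blind forecast that C7-N3 would change before N3-N8 along the path does not hold: along the path N3-N8 and C7-N3 change together.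

Then the overall course of the path. On its shape: the forecast that the path would run in two stages holds: the path runs in two stages through a single transition state, with no minimum between them.

Finally the product end, where the thing to check is how N3 stands relative to N8 and to C7. The calculation finds that 100% into the stretch of the path in which the bonds change, the electronic energy at B3LYP-D3(BJ)/def2-SVP in the gas phase stands at 70.3 kcal/mol above the minimum at the reactant end of the path; N3-N8 is 1.40 Å long (bond order 1.09), C7-N3 is 2.92 Å long (0.05).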